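`C[C:2]1=[CH:8][CH:4]=[CH:6]C1.O=C[C:3](Br)=[CH2:9]>>C[C@@:2]12C[C@@H:6]([CH:4]=[CH:8]1)[CH2:9][C@@:3]2(Br)C=O`

`Cl[C:2]1=[CH:8][CH:4]=[CH:6]C1.O=C[C:3](Br)=[CH2:9]>>O=C[C@:3]1(Br)[C@@:2]2(Cl)C[C@H:6]([CH:4]=[CH:8]2)[CH2:9]1`

Read from left to right, both reactions drawn here are of one class: each is a Diels-Alder reaction.

Both reactions share one dienophile, a propenal in which C3 carries bromine and the formyl group and C9 is a terminal methylene. They also share the ring of the diene, a cyclopentadiene with double bonds at C2-C8 and C4-C6, a single bond at C8-C4, and an unlabelled methylene linking C6 to C2 to close the five-membered ring. The same bonds change in the methyl member and the chloro member. Two bonds form, C2-C3 and C6-C9, and no bond breaks. C2-C8, C4-C6 and C3-C9 each drop to a single bond, and C8-C4 rises to a double bond. The one group that is changed stands on C2: a methyl group in the methyl member, a chlorine atom in the chloro member. It is attached directly to a reacting atom, a diene terminus that gains the new bond C2-C3, whereas C6, the other terminus, carries hydrogen. Each product is a norbornene: a new six-membered ring of C2, C3, C9, C6, C4 and C8, bridged between C2 and C6 by the old ring methylene. C2 and C6 are its bridgeheads, and C8-C4 is its one ring double bond.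

One set of geometries, from B3LYP-D3(BJ)/def2-SVP, serves both levels; gaps of 1.0 kcal/mol or less are left uncalled; the zero of both barriers is the separated molecules; the barriers are given in electronic energy, in the gas phase.

At M06-2X/def2-TZVP the barrier is 7.8 kcal/mol for the methyl member and 9.8 kcal/mol for the chloro member: the two lie 2.0 kcal/mol apart, and the methyl member has the lower barrier.

The methyl member's barrier stands at 8.7 kcal/mol and the chloro member's at 10.7 kcal/mol at ωB97M-V/def2-TZVP; the methyl member's is the lower by 2.0 kcal/mol.

Set against M06-2X/def2-TZVP, ωB97M-V/def2-TZVP moves the methyl member's barrier by +0.9 kcal/mol and the chloro member's by +0.9 kcal/mol; the gap, the chloro member's barrier less the methyl member's, stays at +2.0 kcal/mol: unchanged to the tenth.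

Among 3,577 counted pairs that 3,821 reactions of the class form, 0.8 kcal/mol is the median size of a barrier's move and 0.2 kcal/mol that of a gap's; eight of ten gaps move by 0.3 kcal/mol or less; the order that is called at M06-2X/def2-TZVP, in 1,957 pairs, stands at ωB97M-V/def2-TZVP in 1,832, is turned round in none and is too close to call in 125; this pair is among those counted.

For a further pair of this class, take the gap at M06-2X/def2-TZVP as the estimate of the gap at ωB97M-V/def2-TZVP, usually to within 0.3 kcal/mol; against a gap's 0.2 kcal/mol, a barrier's own median move is 0.8 kcal/mol: twice as much or more; the 0.3 kcal/mol comes from the spread of the gaps' moves and says nothing of the error of either level.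

This pair's gap moves by 0.0 kcal/mol, within the allowance of 0.3 kcal/mol; the pair's order holds: the methyl member has the lower barrier at M06-2X/def2-TZVP and at ωB97M-V/def2-TZVP.

How often such an estimate holds was counted on some computed cases of the class; for further cases it may hold less often.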